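`C1N(C[C@@H](Nc2c3c([nH]cn3)nc(n2)Nc2cc[c:2]([N:5]([C:1]([CH2:7]C)=[O:3])[CH3:4])[cH:6]c2)CC1)C(=O)C=C`

Two amino bridges leave the pyrimidine half of a purine: one reaches a piperidine ring, capped on its nitrogen with an acryloyl group, and the other reaches a benzene ring. Opposite that second bridge, C2 of the benzene ring carries the amide nitrogen N5.

`C1N(C[C@@H](Nc2c3c([nH]cn3)nc(n2)Nc2cc[c:2]([N:5]([C:1]([CH2:7]C)=[O:3])[CH3:4])[cH:6]c2)CC1)C(=O)C=C`

Watch C1-N5 at the end of this chain. The motion is a turn about the carbon-nitrogen bond of an N-aryl amide. N5 also holds the methyl C4, while the carbonyl carbon C1 holds O3 and an ethyl arm through C7. The geometries and energies were taken from OrbMol v2, which is a neural network potential.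

The forecaster had a note on the starting form, the drawing and the kind of step, and no number. The forecaster took C1-N5 as partly double, with the nitrogen's lone pair shared into the carbonyl, and saw that turning it had to break that sharing. The form at the outset, with the methyl beside O3 and the ring beside the ethyl arm, looked crowded, but the forecaster judged it the favoured one for tertiary anilides, with the ring standing nearly perpendicular and its face kept away from the oxygen's lone pairs. The form at the finish put the ring against O3 and the methyl against C7 with little conjugation gained, and the forecaster placed it a little above the outset. The barrier was judged somewhat below that of a simple dialkyl amide, as the aryl group competed for the lone pair, the gas phase gave the polar flat form no help, and crowding at the outset trimmed it further. At the top, the forecaster reasoned, N5 pyramidalised, its lone pair left the carbonyl, and C1-N5 stretched.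

Here is what the calculation found. C4 and C2 trade places: C4 is on the side of O3 at the outset, C2 at the finish. The torsion O3-C1-N5-C4 moves from about 0° through 68° at the top to about 175°. At the top the dihedral angle O3-C1-N5-C2 comes to -69°; it is about 175° at the outset and about 5° at the finish. At the top C4 and C2 straddle the carbonyl plane and lean toward O3. C1-N5 goes from 1.37 Å through 1.45 Å at the top to 1.38 Å. For the axis at the transition state the guess, 1.45 Å, equals what was computed. OrbMol v2 approximates ωB97M-V in def2-TZVPD. The total of the bond angles around N5 reads about 345° at the top, against 360° at the outset and 359° at the finish. C1-O3 moves from 1.22 Å through 1.20 Å at the top to 1.22 Å. At the top C1-C7 measures 1.50 Å; it is 1.52 Å at the outset and 1.52 Å at the finish. The group joined through C2-N5 turns as well. The tilt about C2-N5, counted from flat, is about 90° at the outset, about 15° at the top and about 40° at the finish. C1-C7 turns as well on the way.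

Now the energies. Numbers mean gas-phase electronic energy, measured from the starting form. The rotation climbs over a 14.9 kcal/mol barrier. The path began from one initial conformer. The guess for the barrier, 15.0 kcal/mol, was 0.1 kcal/mol too high. The step ends 1.9 kcal/mol above its start. For end minus start the forecast came to 2.5 kcal/mol, 0.6 kcal/mol too high. That leaves a return barrier of 13.0 kcal/mol. Just one of the two ways over the top was followed.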